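`COC(=O)[c:3]1nc[cH:7][n:5][n:8]1.c1csc([C:2]#[CH:1])c1`

The ester group sits on C3 of the six-membered ring of `COC(=O)[c:3]1nc[cH:7][n:5][n:8]1`. C3 is bonded to N8 and to a second ring nitrogen, and N8 is bonded to N5. Across the ring, C7 carries a hydrogen and is bonded to N5. In `[CH:1]#[C:2]c1cccs1` the thienyl ring sits on C2 of the alkyne, and the terminal C1 carries a hydrogen.

The reaction as drawn is `COC(=O)[c:3]1nc[cH:7][n:5][n:8]1.c1csc([C:2]#[CH:1])c1>>COC(=O)[c:3]1nc[cH:7][c:2](-c2cccs2)[cH:1]1.[N:5]#[N:8]`. C3-C1 and C7-C2 form, while C3-N8 and N5-C7 break. The second ring nitrogen stays in the ring, and N5 and N8 leave as `N#N`. In `COC(=O)[c:3]1[cH:1][c:2](-c2cccs2)[cH:7]cn1` the ester group sits on C3 and the thienyl ring on C2, and C1 stands between C2 and C3.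

The step drawn here, read from left to right, is a Diels-Alder reaction of a triazine or pyridazine with an alkyne in which dinitrogen leaves in the same kinetic step. From the saddle point the path followed at this level leads down to the aromatic ring and N2 and passes the bicyclic adduct's geometry without stopping at a minimum.

What might one expect from these structures? The forecaster reasoned that the ester on C3 would lower the empty orbital of the ring further. It reasoned that the new carbon-carbon bonds would be on their way at the saddle and that the carbon-nitrogen bonds would still be intact. The transition state should therefore be early, since the bond breaking would hardly have begun there. The forecaster expected a path in two stages through one transition state, with the bicyclic region passed before the carbon-nitrogen bonds let go. C3-N8 should loosen before N5-C7, on the forecaster's mistaken premise that the ester on C3 should stabilise the electron deficiency developing there; an ester is an acceptor and would destabilise such a deficiency. An alkyne should be a poorer partner than an alkene, but the ester and the thienyl donor should bring the barrier down.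

Energies and bond orders now enter. Barriers are counted from the complex of the two partners; unless something else is named they are given in electronic energy, in the gas phase, at B3LYP-D3(BJ)/def2-SVP. On the bonds, bond orders are Wiberg bond orders in the IAO basis and charges are IAO charges.

Where does the transition state lie? The transition state comes at 16% of the stretch of the path in which the bonds change. Take C3 and C7 at this point: 16% into the stretch of the path in which the bonds change, the electronic energy at B3LYP-D3(BJ)/def2-SVP in the gas phase stands at 26.1 kcal/mol above the complex of the two partners; C3-C1 is 1.98 Å long (bond order 0.44), C7-C2 is 2.41 Å long (0.23), C3-N8 is 1.40 Å long (1.17), N5-C7 is 1.36 Å long (1.33). At the transition state, C3-C1 is further along than N5-C7. On the position of the saddle, the blind forecast that the transition state would be early holds: judged by how far the bond changes have come at the transition state, 20% on average (under 40% early, over 60% late), the transition state is early; the per cent of the stretch says where it lies on the way, which is another measure.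

How high is the saddle? The calculation gives a barrier of 28.3 kcal/mol in electronic energy above the complex of the two partners at ωB97M-V/def2-TZVP//B3LYP-D3(BJ)/def2-SVP in the gas phase. Beside it stands a barrier of 26.1 kcal/mol in electronic energy above the complex of the two partners at B3LYP-D3(BJ)/def2-SVP in the gas phase. The blind forecast of 23.0 kcal/mol for the barrier in electronic energy above the complex of the two partners at B3LYP-D3(BJ)/def2-SVP in the gas phase came out 3.1 kcal/mol too low.

Do the bonds change together or one after the other? Along the path C3-N8 lags behind C3-C1, and along the path C7-C2 changes before N5-C7. The pair C3-N8 and N5-C7 remains. The blind forecast that C3-N8 would change before N5-C7 along the path has the numbers leaning in its favour: at the transition state they put C3-N8 ahead, though not by enough on every measure for a firm call.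

What shape does the whole path have? The forecast that the path would run in two stages holds: the path runs in two stages through a single transition state, with no minimum between them.

The atoms to look at now are N8 and N5: 99% into the stretch of the path in which the bonds change, the electronic energy at B3LYP-D3(BJ)/def2-SVP in the gas phase stands at 59.9 kcal/mol below the complex of the two partners; C3-C1 is 1.42 Å long (bond order 1.31), C7-C2 is 1.42 Å long (1.31), C3-N8 is 2.33 Å long (0.08), N5-C7 is 2.28 Å long (0.10). At 99% of that stretch the path is not yet at its end: the energy there lies 39.0 kcal/mol above the minimum at the product end of the path. The step carries a -98.9 kcal/mol reaction energy in electronic energy between the minima at the two ends of the path at B3LYP-D3(BJ)/def2-SVP in the gas phase.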